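How high is the barrier of the step we have on the board, `c1c2c(c(O)c(c1OC)[C@@H](O)C)[C:4](=[CH:5]C[C@@H]2O)[O:9][CH2:3][CH:6]=[CH2:2]>>[CH2:2]([C@H:5]1C[C@@H](c2c([C:4]1=[O:9])c(c([C@H](C)O)c(c2)OC)O)O)[CH:6]=[CH2:3]`?

The change drawn is a Claisen rearrangement of an allyl enol ether.

Let us read the left side slowly. O9 sits on C4, C4 is doubly bonded to C5, and O9 carries the chain C3, C6, C2, with C2 as its terminal methylene. C5 bears one hydrogen and a ring methylene. The ring that holds the enol double bond is six-membered and fused to a benzene ring. That benzene ring carries a hydroxyl group, a methoxy group and a hydroxyethyl group, and the ring with the enol double bond has a hydroxyl group of its own. On the right side, O9 is a ketone oxygen on C4, and the three-carbon chain sits on C5, bonded through C2.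

What has to change? C2-C5 forms and C3-O9 breaks. C4-C5 falls to a single bond, O9-C4 turns into a double bond, C2-C6 drops to a single bond and C6-C3 becomes a double bond.

So we have questions to put. How long are the two reacting bonds at the transition state? How much bonding does each of the six bonds carry there? And what does the step cost?

We begin with the bond to oxygen, where the computation finds C3-O9 at 1.44 Å at the reactant end of the path. Next comes the optimised structure with lengths of 2.26 Å for C2-C5 and 1.87 Å for C3-O9 at the saddle point. For comparison, the new bond appears as C2-C5 measuring 1.54 Å at the path's product end.

Now we need a measure of bonding: GFN2-xTB gave the bond orders, of Wiberg's kind. For the two reacting bonds we find a bond order of 0.31 for C2-C5 in the transition structure and a bond order of 0.48 for C3-O9. Within the chain, the computed values are a bond order of 1.35 for C6-C3 and a bond order of 1.56 for C2-C6. Around C4, we read a bond order of 1.29 for O9-C4 and a bond order of 1.44 for C4-C5.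

Now to the energy: counting starts at the minimum on the reactant side, with gas-phase electronic energy, unless said otherwise. The source of the energies and structures is a neural network potential named OrbMol v2.

How high, then? The calculation finds a 23.7 kcal/mol barrier. The path was followed from one initial conformer.

And what is the balance of the whole step? The step comes out with a reaction energy of -27.3 kcal/mol, from start to end of the path. The potential imitates ωB97M-V with def2-TZVPD. One shift fitted to DFT on steps of this kind lowered the energy of the saddle point by three tenths of a kcal/mol.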